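What sits on and next to the reacting atoms in `FC(F)(F)[C:7]([C:9]1=[C:6]([CH3:2])CCCC1)=[O:8]>>FC(F)(F)/[C:7](=[C:9]1\CCCC[C:6]1=[CH2:2])[OH:8]`? C2 is a methyl carbon on the ring carbon C6, and H2 is one of its three hydrogens. C6 is double-bonded to the ring carbon C9, which bears the carbonyl carbon C7. C7 carries O8 and the trifluoromethyl group. C6 and C9 belong to a six-membered ring whose other four members are methylene groups.

As drawn, from left to right, this step is a [1,5] sigmatropic shift of hydrogen from a methyl group, cis to the carbonyl group, to the oxygen of an enone or enal, giving a dienol.

Which bonds are made and broken at H2? H2-C2 breaks and H2-O8 forms. Which bonds lose a double bond's place? C6-C9 drops to a single bond, and C7-O8 drops to a single bond.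

What does the product carry that the reactant lacks? It has two new double bonds, both running out from the ring. C2-C6 rises to a double bond, and C2 is now a methylene end. C9-C7 rises to a double bond, and C7 now bears a hydroxyl group made of O8 and the former H2.

Counted from the reactant at its lowest located minimum: electronic energies, gas phase, geometries from B3LYP-D3(BJ)/def2-SVP throughout.

This step's barrier is 28.6 kcal/mol at B3LYP/def2-SVP and 28.3 kcal/mol at B3LYP-D3(BJ)/def2-SVP: it moves by -0.3 kcal/mol. Its class, 225 steps computed alike, has a median of -0.3 kcal/mol for that change, with eight of ten from -0.6 kcal/mol to +0.2 kcal/mol: this step lies inside that span. The class's median move, -0.3 kcal/mol, is slight, and the allowance is what counts; for a next step computed alike, put the B3LYP-D3(BJ)/def2-SVP barrier at the B3LYP/def2-SVP barrier plus the class's median, allowance 0.5 kcal/mol: for eight of ten or more of the counted steps the allowance was enough. With nothing added this step's barriers at B3LYP/def2-SVP and at B3LYP-D3(BJ)/def2-SVP lie 0.3 kcal/mol apart; once the median is added the distance is 0.0 kcal/mol (the sum: 28.3 kcal/mol): within the allowance. The 225 steps counted do not include this step.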